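The bonds to be made and broken in `[O:7]=[CH2:2].C[CH2:6][C:3](C)(N)[NH2:4]>>[H]/[N:4]=[C:3](\C)N.C[CH2:6][CH2:2][OH:7]` are these: C2-C6 forms, O7-H4 forms, C6-C3 breaks and H4-N4 breaks. What changes in this step is this: a carbon-carbon bond forms, a hydrogen-oxygen bond forms, a carbon-carbon bond breaks, a hydrogen-nitrogen bond breaks, a carbon-nitrogen single bond becomes a double bond and a carbon-oxygen double bond becomes a single bond; the class of this step holds steps that start from two molecules, taken from a public data set and computed anew, that share one pattern of such changes with it. Membership goes by the changing bonds and by which of them share an atom, not by what else the molecules bear; the largest member has 10 non-hydrogen atoms.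

One partner is formaldehyde, in which C2 bears two hydrogens and a double bond to O7. The other is a butane diamine with both amino groups on the same carbon. That carbon, C3, has four substituents: a methyl group, an unlabelled amino group, the amino group of N4, and an ethyl group attached through its methylene carbon C6. N4 bears two hydrogens, and H4 is one of them. The ethyl group passes from C3 to C2, and H4 passes from N4 to O7. C3-N4 rises to a double bond and C2-O7 drops to a single bond. At the saddle point the reacting atoms C2, C6, C3, N4, H4 and O7 form a ring of six atoms. One product is propanol, with C2 bearing C6, two hydrogens and the hydroxyl oxygen O7. The other is acetamidine, in which C3 carries the methyl group, the unlabelled amino group and a double bond to N4, and N4 bears one hydrogen.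

On geometries from B3LYP-D3(BJ)/def2-SVP throughout: electronic energies in the gas phase, with barriers from the separated molecules. From B3LYP-D3(BJ)/def2-SVP to ωB97M-V/def2-TZVP this step's barrier goes from 42.3 kcal/mol to 53.7 kcal/mol: by +11.4 kcal/mol. Of its class 98 steps are computed alike: for them that move has a median of +10.1 kcal/mol, and eight of ten lie between +8.2 kcal/mol and +12.1 kcal/mol: this step lies inside that span. The barrier at ωB97M-V/def2-TZVP of a next step computed alike is estimated by its barrier at B3LYP-D3(BJ)/def2-SVP with the class's median added, give or take 2.0 kcal/mol: the sum lay that near in eight of ten or more of the steps counted. With nothing added this step's barriers at B3LYP-D3(BJ)/def2-SVP and at ωB97M-V/def2-TZVP lie 11.4 kcal/mol apart; adding the median gives 52.4 kcal/mol and leaves 1.3 kcal/mol: within the allowance. This step is itself among the 98 steps counted.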